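The question is how far along its path the saddle point of this step lies, and whether the step goes with its class in that respect.

Read off the structures in `COC(=O)[C:5]1=[C:10](C=O)[N:2](C)[C:3](=[O:6])[C:1]1=[O:9]>>COC(=O)[C:5](/[C:10](C=O)=[N:2]/C)=[C:1]=[O:9].[C-:3]#[O+:6]`, a methyl group sits on N2, a formyl group on C10 and a methyl ester group on C5, while C1 and C3 each carry a doubly bonded oxygen, O9 on C1 and O6 on C3. The step drawn here, read from left to right, is a loss of carbon monoxide from a pyrrole-2,3-dione to an imidoylketene.

The reactant `COC(=O)[C:5]1=[C:10](C=O)[N:2](C)[C:3](=[O:6])[C:1]1=[O:9]` is a five-membered ring of four carbons and one nitrogen. Going round it, the ring runs N2, C3, C1, C5, C10 and back to N2. C3 is the carbonyl carbon of an amide unit, joined to N2 and to C1. C1 is a ketone carbonyl carbon between C3 and C5. C5 and C10 share the ring double bond, so the ester group and the formyl group stand on its two ends. N2 has three carbon neighbours: C3, C10 and the carbon of its methyl group.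

Two bonds break: N2-C3 and C3-C1. These are the two ring bonds at C3, so C3 leaves the ring with O6 and becomes carbon monoxide `[C-:3]#[O+:6]`, drawn with a formal negative charge on C3 and a formal positive charge on O6. C3-O6 rises to a triple bond. No new bond forms between atoms that stand apart in the reactant.

The other ring atoms, N2, C10, C5 and C1, stay joined and open into the chain of `C/[N:2]=[C:10](\C=O)[C:5](=[C:1]=[O:9])C(=O)OC`. N2-C10 rises to a double bond. N2 keeps its methyl group and C10 keeps its formyl group, and these two atoms are the imine end of the chain. C5-C10 drops to a single bond. C1-C5 rises to a double bond. C5 keeps its ester group, and C5, C1 and O9 are the ketene end of the chain.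

Energies are electronic, at B3LYP-D3(BJ)/def2-SVP in the gas phase, counted from the minimum at the reactant end of the path; how far a bond has come means the share made of its change in Wiberg bond order between the path's two ends. 44.8 kcal/mol up to the saddle point, +36.4 kcal/mol from end to end of the path. The saddle point in numbers: N2-C3 2.12 Å (bond order 0.29) and C3-C1 2.27 Å (bond order 0.24). 74%: so far, on the mean, the two breaking bonds have come at the saddle point; over 49 steps of the class, computed alike, the median is 75%, and the middle eight tenths run from 71% to 78%: this step lies inside that span. Halved at the median of their reaction energies, +39.7 kcal/mol, these steps show a median of 73% at the saddle points of the less uphill half and of 75% in the other half: in this class the bonds have come less far at the saddle points of the less uphill steps; this step is of the less uphill half. Three classes, computed alike and ordered by their median reaction energies, each with that median and, behind it, the median of how far the bonds have come at its saddle points: 274 steps of the kind a retro-Diels-Alder loss of dinitrogen from a 3,6-dihydropyridazine to a diene: -31.5 kcal/mol, 38%; 614 steps of the kind a hetero-Diels-Alder reaction of a diene with a heterodienophile: -15.4 kcal/mol, 43%; this step's own class, 49 steps: +39.7 kcal/mol, 75%. B3LYP-D3(BJ)/def2-SVP puts this step's reaction energy too high: on the same geometries ωB97M-V/def2-TZVP gives +26.0 kcal/mol. At ωB97M-V/def2-TZVP the median reaction energy for this step's class would be about +31 kcal/mol in place of +39.7 kcal/mol.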